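`C[C:5]#[N+:4][CH2-:6].C[C:7]#[C:2]c1c(F)c(F)c(F)c(F)c1F`

Compare the pentafluorophenyl and the 3-nitrophenyl member of this ring closure: what does the group on C2 do to the barrier and to the transition state?

The pentafluorophenyl member is drawn as `C[C:5]#[N+:4][CH2-:6].C[C:7]#[C:2]c1c(F)c(F)c(F)c(F)c1F>>C[C:5]1=[N:4][CH2:6][C:2](c2c(F)c(F)c(F)c(F)c2F)=[C:7]1C`, and the 3-nitrophenyl member as `C[C:5]#[N+:4][CH2-:6].C[C:7]#[C:2]c1cccc([N+](=O)[O-])c1>>C[C:5]1=[N:4][CH2:6][C:2](c2cccc([N+](=O)[O-])c2)=[C:7]1C`. In both, C5 and C7 each carry a methyl group, C6 is a methylene end, and N4 links C5 to C6. The bonds that form are C5-C7 and C6-C2. The drawn product holds a five-membered ring. The aryl group is all that differs between the two members, and it sits directly on C2, an atom that gains a bond. In the pentafluorophenyl member, two fluorines stand ortho to the ring carbon joined to C2. In the 3-nitrophenyl member, the nitro group stands meta to that ring carbon.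

From the structures the forecaster reasoned that the barrier would depend mainly on how much charge the aryl group could accept from C2. The forecaster reasoned that the meta nitro group would act on C2 mostly through the bonds and could place no charge directly on its oxygens. The forecaster argued that five fluorines would pull harder on C2 and that the ring would take up charge through its ipso carbon. The forecaster expected the pentafluorophenyl member to have the lower barrier. It reasoned that the two barriers should lie close together because both groups should withdraw strongly.

Energies are given in electronic energy at ωB97M-V/def2-TZVP//B3LYP-D3(BJ)/def2-SVP in the gas phase, unless something else is named, and a barrier is counted from the complex of the two partners. On the direction of the effect, the blind forecast that the pentafluorophenyl member would have the lower barrier holds: the barrier in electronic energy above the complex of the two partners at ωB97M-V/def2-TZVP//B3LYP-D3(BJ)/def2-SVP in the gas phase for the pentafluorophenyl member, 11.0 kcal/mol, is lower than that for the 3-nitrophenyl member, 12.4 kcal/mol. The blind forecast of 1.5 kcal/mol for the gap by which the pentafluorophenyl member would lie below the other, both barriers taken in electronic energy above the complex of the two partners at ωB97M-V/def2-TZVP//B3LYP-D3(BJ)/def2-SVP in the gas phase, came out 0.1 kcal/mol too large, which counts as a hit. In the calculation, the barrier in electronic energy above the complex of the two partners at ωB97M-V/def2-TZVP//B3LYP-D3(BJ)/def2-SVP in the gas phase of the 3-nitrophenyl member lies 1.4 kcal/mol above that of the pentafluorophenyl member.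

Now the transition state of each member. Bond orders are Wiberg bond orders in the IAO basis and charges are IAO charges, at B3LYP-D3(BJ)/def2-SVP. The bond to ask about next is C6-C2, which ends on the carbon bearing the aryl group; then comes C5-C7, which ends on its neighbour C7. The two members are about the same in the share of its change in bond order that C5-C7 has made, the share of its change in bond order that C6-C2 has made, the charge on C5, the charge on C6 and the charge on C2, all at the transition state. As for the position on the path, the transition state is early in both members. C7 has its own pair of values: the pentafluorophenyl member shows -0.01 e on C7 at the transition state of the pentafluorophenyl member, and the 3-nitrophenyl member shows -0.03 e on C7 at the transition state of the 3-nitrophenyl member.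

Where does the step end? For the whole step, the reaction energy in electronic energy between the minima at the two ends of the path at ωB97M-V/def2-TZVP//B3LYP-D3(BJ)/def2-SVP in the gas phase for the pentafluorophenyl member, -92.6 kcal/mol, is lower than that for the 3-nitrophenyl member, -91.1 kcal/mol.

A second pair of barriers remains. The pentafluorophenyl member has a barrier of 9.7 kcal/mol in electronic energy above the complex of the two partners at B3LYP-D3(BJ)/def2-SVP in the gas phase for the pentafluorophenyl member. The 3-nitrophenyl member has a barrier of 10.7 kcal/mol in electronic energy above the complex of the two partners at B3LYP-D3(BJ)/def2-SVP in the gas phase for the 3-nitrophenyl member.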